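`F[B-:8](F)([CH2:6][CH:2]=[CH2:7])[N+:3](Cc1cccnc1)=[CH2:1]`

I start with the ring of the reacting atoms at the saddle point: six atoms, C1, N3, B8, C6, C2 and C7. Now the step as drawn: `F[B-:8](F)([CH2:6][CH:2]=[CH2:7])[N+:3](Cc1cccnc1)=[CH2:1]>>F[B:8](F)[N:3](Cc1cccnc1)[CH2:1][CH2:7][CH:2]=[CH2:6]`. The step drawn here, read from left to right, is a transfer of the allyl group from boron to the imine carbon within the adduct of an allylborane with an imine, over a ring of six, giving an aminoborane.

I read the left side. B8 carries two fluorines, N3 and the allyl carbon C6, and it bears the formal minus charge. N3 carries the formal plus charge, the pyridylmethyl group and a double bond to C1. The right side has no formal charges. C7-C1 forms. C6-B8 breaks. C2-C6 rises to a double bond. C7-C2 drops to a single bond, and so does N3-C1.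

The saddle point and the minima on both sides were optimised at B3LYP-D3(BJ)/def2-SVP. Every other level here is a single point on those geometries. Three things are open. How high is the barrier? How much energy does the step release? How far do these numbers differ from level to level?

The setting, unless another is named: electronic energy, B3LYP-D3(BJ)/def2-SVP, the gas phase, with a barrier measured from the reactant at its lowest located minimum. The transition state computed for this step is a boat. Here the step has an 11.9 kcal/mol barrier above the reactant at its lowest located minimum, in electronic energy at B3LYP-D3(BJ)/def2-SVP in the gas phase. Over the whole step I get a reaction energy that comes to -24.1 kcal/mol between the reactant and the product, each at its lowest located minimum, in electronic energy at B3LYP-D3(BJ)/def2-SVP in the gas phase.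

Next I swap only the basis set. This single point gives a 13.0 kcal/mol barrier above the reactant at its lowest located minimum, in electronic energy at B3LYP-D3(BJ)/def2-TZVP//B3LYP-D3(BJ)/def2-SVP in the gas phase. The whole step carries a reaction energy that comes to -23.9 kcal/mol between the reactant and the product, each at its lowest located minimum, in electronic energy at B3LYP-D3(BJ)/def2-TZVP//B3LYP-D3(BJ)/def2-SVP in the gas phase. In electronic energy in the gas phase, the change from B3LYP-D3(BJ)/def2-SVP to B3LYP-D3(BJ)/def2-TZVP//B3LYP-D3(BJ)/def2-SVP raises the barrier, counted from the reactant at its lowest located minimum, by 1.1 kcal/mol.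

Now a second functional, on the basis set I began with. The saddle point now has a 14.7 kcal/mol barrier above the reactant at its lowest located minimum, in electronic energy at ωB97X-D/def2-SVP//B3LYP-D3(BJ)/def2-SVP in the gas phase. For the whole step I write down a reaction energy that comes to -26.4 kcal/mol between the reactant and the product, each at its lowest located minimum, in electronic energy at ωB97X-D/def2-SVP//B3LYP-D3(BJ)/def2-SVP in the gas phase. In electronic energy in the gas phase, the change from B3LYP-D3(BJ)/def2-SVP to ωB97X-D/def2-SVP//B3LYP-D3(BJ)/def2-SVP raises the barrier, counted from the reactant at its lowest located minimum, by 2.8 kcal/mol.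

Same functional, and the second basis set again. This single point gives a 15.6 kcal/mol barrier above the reactant at its lowest located minimum, in electronic energy at ωB97X-D/def2-TZVP//B3LYP-D3(BJ)/def2-SVP in the gas phase. The whole step carries a reaction energy that comes to -26.3 kcal/mol between the reactant and the product, each at its lowest located minimum, in electronic energy at ωB97X-D/def2-TZVP//B3LYP-D3(BJ)/def2-SVP in the gas phase. In electronic energy in the gas phase, the change from B3LYP-D3(BJ)/def2-SVP to ωB97X-D/def2-TZVP//B3LYP-D3(BJ)/def2-SVP raises the barrier, counted from the reactant at its lowest located minimum, by 3.7 kcal/mol.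

Same functional once more, now with a third basis set. The saddle point has a 16.0 kcal/mol barrier above the reactant at its lowest located minimum, in electronic energy at ωB97X-D/6-311+G(d,p)//B3LYP-D3(BJ)/def2-SVP in the gas phase. For the whole step I write down a reaction energy that comes to -24.8 kcal/mol between the reactant and the product, each at its lowest located minimum, in electronic energy at ωB97X-D/6-311+G(d,p)//B3LYP-D3(BJ)/def2-SVP in the gas phase. In electronic energy in the gas phase, the change from B3LYP-D3(BJ)/def2-SVP to ωB97X-D/6-311+G(d,p)//B3LYP-D3(BJ)/def2-SVP raises the barrier, counted from the reactant at its lowest located minimum, by 4.1 kcal/mol.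

Last, a third functional on that third basis set. This single point gives a 15.0 kcal/mol barrier above the reactant at its lowest located minimum, in electronic energy at M06-2X/6-311+G(d,p)//B3LYP-D3(BJ)/def2-SVP in the gas phase. The whole step carries a reaction energy that comes to -23.7 kcal/mol between the reactant and the product, each at its lowest located minimum, in electronic energy at M06-2X/6-311+G(d,p)//B3LYP-D3(BJ)/def2-SVP in the gas phase. In electronic energy in the gas phase, the change from B3LYP-D3(BJ)/def2-SVP to M06-2X/6-311+G(d,p)//B3LYP-D3(BJ)/def2-SVP raises the barrier, counted from the reactant at its lowest located minimum, by 3.1 kcal/mol.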